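The structure `[CH:7]#[C:6][C:1](C)(C)[O:2][S@@:5](=O)c1ccc(OC)cc1` carries on sulfur S5 a para-methoxyphenyl group, a doubly bonded oxygen and O2; O2 leads on to C1, which bears two methyl groups and the alkyne carbon C6, and the terminal carbon C7 bears a hydrogen. The step as a whole is drawn as `COc1ccc([S@:5](=O)[O:2][C:1](C)(C)[C:6]#[CH:7])cc1>>COc1ccc([S@@:5](=O)([CH:7]=[C:6]=[C:1](C)C)=[O:2])cc1`. The step drawn here, read from left to right, is a [2,3] rearrangement of a propargyl sulfinate to an allenyl sulfone. In the drawing, C7-S5 forms, C1-O2 breaks, C6-C7 drops from a triple to a double bond, and C6-C1 and O2-S5 each rise to a double bond. The transition state has a ring of five reacting atoms.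

The forecaster reasoned that the two methyl groups made C1 a tertiary centre with a weak carbon-oxygen bond. The forecaster thought that positive character at C1 would be well stabilised. It reasoned that the para-methoxyphenyl group should raise the nucleophilicity of S5. The hydrogen on C7 should leave little hindrance to the new bond. The forecaster judged that the barrier should be accessible on heating. The forecaster argued that the gain from the sulfone should outweigh the cost of turning an alkyne into an allene. It reasoned that the substitution at C1 should add stabilisation to the allene. The forecaster expected a clearly exothermic step.

Any figure for the barrier needs a convention: unless something else is named, an energy here is an electronic energy at ωB97M-V/def2-TZVP on geometries from B3LYP-D3(BJ)/def2-SVP in the gas phase, and a barrier is counted from the reactant at its lowest located minimum. On that count the calculation arrives at a barrier in electronic energy above the reactant at its lowest located minimum at ωB97M-V/def2-TZVP//B3LYP-D3(BJ)/def2-SVP in the gas phase that comes to 26.4 kcal/mol. The blind forecast of 23.0 kcal/mol for the barrier in electronic energy above the reactant at its lowest located minimum at ωB97M-V/def2-TZVP//B3LYP-D3(BJ)/def2-SVP in the gas phase lies 3.4 kcal/mol under the calculated value. The minimum at the reactant end of the path is a starting point of its own, and from it the saddle point stands at a barrier in electronic energy above the minimum at the reactant end of the path at ωB97M-V/def2-TZVP//B3LYP-D3(BJ)/def2-SVP in the gas phase that comes to 26.4 kcal/mol.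

The same geometries can also be taken through other levels. On the geometries optimised at B3LYP-D3(BJ)/def2-SVP, the saddle point's and those of the minima on both sides, the barrier in electronic energy above the reactant at its lowest located minimum in the gas phase comes to 29.7 kcal/mol at B3LYP-D3(BJ)/def2-SVP, 27.0 kcal/mol at B3LYP-D3(BJ)/6-31G(d), 25.3 kcal/mol at ωB97X-D/def2-TZVP and 26.4 kcal/mol at ωB97M-V/def2-TZVP. Two of these comparisons can be stated as shifts from the level of the geometries. Set against B3LYP-D3(BJ)/def2-SVP, B3LYP-D3(BJ)/6-31G(d)//B3LYP-D3(BJ)/def2-SVP lowers the barrier, counted from the reactant at its lowest located minimum, by 2.7 kcal/mol, both in electronic energy in the gas phase. In the same way, set against B3LYP-D3(BJ)/def2-SVP, ωB97X-D/def2-TZVP//B3LYP-D3(BJ)/def2-SVP lowers the barrier, counted from the reactant at its lowest located minimum, by 4.4 kcal/mol, both in electronic energy in the gas phase.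

A continuum medium comes in last. Going from the gas phase to a conductor-like polarizable continuum model of toluene at B3LYP-D3(BJ)/def2-SVP, in electronic energy, moves the barrier, counted from the reactant at its lowest located minimum, by 0.7 kcal/mol, which counts as about the same. Going from the gas phase to the SMD (solvation model based on density) continuum model of toluene at B3LYP-D3(BJ)/def2-SVP, in electronic energy, lowers the barrier, counted from the reactant at its lowest located minimum, by 1.1 kcal/mol. For the other medium, going from the gas phase to a conductor-like polarizable continuum model of acetonitrile at B3LYP-D3(BJ)/def2-SVP, in electronic energy, lowers the barrier, counted from the reactant at its lowest located minimum, by 1.3 kcal/mol. Likewise, going from the gas phase to the SMD (solvation model based on density) continuum model of acetonitrile at B3LYP-D3(BJ)/def2-SVP, in electronic energy, lowers the barrier, counted from the reactant at its lowest located minimum, by 2.2 kcal/mol.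

The path ends in a -14.0 kcal/mol reaction energy in electronic energy between the minima at the two ends of the path at ωB97M-V/def2-TZVP//B3LYP-D3(BJ)/def2-SVP in the gas phase. The geometry level gives a -2.3 kcal/mol reaction energy in electronic energy between the minima at the two ends of the path at B3LYP-D3(BJ)/def2-SVP in the gas phase. The separated molecules show a -14.1 kcal/mol reaction energy in electronic energy between the separate, relaxed molecules of the two sides at ωB97M-V/def2-TZVP//B3LYP-D3(BJ)/def2-SVP in the gas phase. The blind forecast of -21.0 kcal/mol for the reaction energy in electronic energy between the separate, relaxed molecules of the two sides at ωB97M-V/def2-TZVP//B3LYP-D3(BJ)/def2-SVP in the gas phase lies 6.9 kcal/mol under the calculated value.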